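`CC(C)/[CH:9]=[S+:3]/[O-:1].CCC[CH:2]=[CH2:6]`

What does replacing the propyl group on C2 of the alkene by a dimethylcarbamoyl group do to the barrier and the transition state of ring closure with the dipole `CC(C)/C=[S+]/[O-]`?

The propyl member is drawn `CC(C)/[CH:9]=[S+:3]/[O-:1].CCC[CH:2]=[CH2:6]>>CCC[C@@H:2]1[C@@H:9](C(C)C)[S:3][O:1][CH2:6]1`, and the dimethylcarbamoyl member is drawn `CC(C)/[CH:9]=[S+:3]/[O-:1].CN(C)C(=O)[CH:2]=[CH2:6]>>CC(C)[C@@H:9]1[S:3][O:1][CH2:6][C@H:2]1C(=O)N(C)C`. In both, an isopropyl group sits on C9 of the dipole, and C6 is a methylene end. The varied group stands on C2. C9-C2 forms at that carbon, so the change sits directly on a reacting atom. O1-C6 is the other new bond, and the ring as drawn has five atoms: C9, S3, O1, C6 and C2.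

The forecaster reasoned that conjugation with the carbonyl group would make C6 electrophilic. The oxygen end of the dipole should then meet the most electron-poor carbon of the alkene. The carbonyl group should also lower the empty orbital of the alkene and ease charge transfer from the dipole, which would lower the barrier. The propyl alkene was thought to have no such activation. The forecaster argued that one substituent on C2 in each member should not reverse this. It expected the dimethylcarbamoyl member to have the lower barrier and put a figure on the gap.

Energies are given in electronic energy at ωB97M-V/def2-TZVP//B3LYP-D3(BJ)/def2-SVP in the gas phase, unless something else is named, and a barrier is counted from the separated molecules. Each member's transition state is the exo one; the endo paths are not compared here. On the order of the two members, the blind forecast that the dimethylcarbamoyl member would have the lower barrier holds: the barrier in electronic energy above the separated molecules at ωB97M-V/def2-TZVP//B3LYP-D3(BJ)/def2-SVP in the gas phase for the propyl member, 21.8 kcal/mol, is higher than that for the dimethylcarbamoyl member, 17.8 kcal/mol. Set side by side, the barrier in electronic energy above the separated molecules at ωB97M-V/def2-TZVP//B3LYP-D3(BJ)/def2-SVP in the gas phase of the propyl member lies 4.0 kcal/mol above that of the dimethylcarbamoyl member. The blind forecast of 3.0 kcal/mol for the gap by which the dimethylcarbamoyl member would lie below the other, both barriers taken in electronic energy above the separated molecules at ωB97M-V/def2-TZVP//B3LYP-D3(BJ)/def2-SVP in the gas phase, came out 1.0 kcal/mol too small, which counts as a hit.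

Now the transition states. The charges are IAO charges and the bond orders are of Wiberg's kind, in the IAO basis, at B3LYP-D3(BJ)/def2-SVP. The bond to ask about next is C9-C2, at the carbon that carries the change, and then O1-C6. C9-C2 and O1-C6 are about equally far along at the transition state of the propyl member, and at the transition state of the dimethylcarbamoyl member, O1-C6 and C9-C2 are about equally far along. The two members are about the same in the share of its change in bond order that C9-C2 has made, the share of its change in bond order that O1-C6 has made and the charge on O1, all at the transition state. The transition state is early in both members.

The charges on the carbons remain, atom by atom. At C2, the carbon bearing the varied group, the charge on C2 at the transition state of the dimethylcarbamoyl member, -0.22 e, is more negative than that at the transition state of the propyl member, -0.16 e. At the methylene end, the charge on C6 at the transition state of the propyl member, -0.20 e, is more negative than that at the transition state of the dimethylcarbamoyl member, -0.17 e. On the dipole's side, the charge on C9 at the transition state of the propyl member, -0.27 e, is more negative than that at the transition state of the dimethylcarbamoyl member, -0.24 e.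

At the end of the step, the reaction energy in electronic energy between the separate, relaxed molecules of the two sides at ωB97M-V/def2-TZVP//B3LYP-D3(BJ)/def2-SVP in the gas phase for the dimethylcarbamoyl member, -36.6 kcal/mol, and that for the propyl member, -36.1 kcal/mol, are about the same. Taken at the level of the geometries, the barrier in electronic energy above the separated molecules at B3LYP-D3(BJ)/def2-SVP in the gas phase for the propyl member, 11.0 kcal/mol, is higher than that for the dimethylcarbamoyl member, 5.6 kcal/mol.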